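`C[Si](C)(C)Oc1cc[c:2]([N+:4]#[C-:5])cc1`

Let's start with what you can read straight off the drawing. You have a benzene ring of six carbons with two groups on it, para to each other. One is a trimethylsilyloxy group: an oxygen on the ring, a silicon on that oxygen, three methyl groups on the silicon. The other is an isocyano group on the ring carbon C2. Its nitrogen N4 is the atom bonded to C2, and its carbon C5 is the terminal atom, bonded to N4 and to nothing else. On either side of C2 the ring has a carbon bearing a hydrogen. As drawn, N4 bears a formal positive charge and C5 a formal negative one.

Here is the reaction as drawn: `C[Si](C)(C)Oc1cc[c:2]([N+:4]#[C-:5])cc1>>C[Si](C)(C)Oc1cc[c:2]([C:5]#[N:4])cc1`.

What differs between the two sides? Count the atoms and you find the same set left and right, so nothing enters and nothing leaves: one molecule turns into an isomer of itself. Which atom holds on to the ring? On the left it is N4, on the right it is C5. The two-atom group is attached by its other end. Two bonds change: C2-C5 forms and C2-N4 breaks. What about the link between N4 and C5? It is drawn as a triple bond on both sides, and the two atoms stay joined in both structures. The cyano group on the right is drawn with no formal charges. Which ring carbon takes part? C2 alone, so the cyano group stands on the same ring carbon, para to the oxygen. The oxygen, the silicon and its three methyl groups are drawn alike on both sides.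

How high is the pass between these two structures?

No structure was relaxed in a solvent: each number there rests on single points at the gas-phase geometries and is set against the gas phase; energies are electronic, at B3LYP-D3(BJ)/def2-SVP, the barrier counted from the minimum at the reactant end of the path; 0.5 kcal/mol or less counts as about the same.

At one end of the path stands the isocyano compound, at the other the cyano compound.

For this step the calculation finds a barrier of 41.5 kcal/mol in the gas phase.

In acetonitrile the conductor-like model raises the barrier by 0.1 kcal/mol and SMD lowers it by 0.6 kcal/mol: the first counts as about the same as in the gas phase.

In toluene the conductor-like model raises the barrier by 0.1 kcal/mol and SMD lowers it by 0.3 kcal/mol: both count as about the same as in the gas phase.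

Between the two solvents in the conductor-like model the barrier differs by 0.0 kcal/mol, which counts as about the same.

Charges are IAO charges.

The labelled atoms are the ring carbon C2 and the nitrogen N4 and carbon C5 of the isocyano group as drawn, and at them C2-N4 breaks and C2-C5 forms.

Signs aside, the labelled atoms bear about as much charge at the transition state as at the reactant end of the path.

In every 100 steps computed alike whose labelled atoms bear about as much charge, signs aside, at the transition state, acetonitrile in the conductor-like model lowers the barrier in 51, raises it in 16 and leaves it about the same in 33: this step belongs to the 33 with about the same barrier; in SMD acetonitrile lowers this step's barrier.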